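`C[c:6]1[n:7][n:1][n:3](-c2cccc(-c3ccccc3Cl)c2)[n:5]1`

A methyl group sits on C6 and an aryl group sits on N3, and those two groups are all that the ring of the reactant carries: `C[c:6]1[n:7][n:1][n:3](-c2cccc(-c3ccccc3Cl)c2)[n:5]1>>C[C:6]#[N+:5][N-:3]c1cccc(-c2ccccc2Cl)c1.[N:7]#[N:1]`. As drawn, from left to right, this step is a loss of dinitrogen from a 2,5-disubstituted tetrazole to a nitrile imine.

What is the reactant, then? It has a five-membered ring of four nitrogen atoms and one carbon atom. Walk round it and you meet C6, N7, N1, N3 and N5, and N5 closes the ring back to C6. Which ring atoms bear no substituent? Those are N7, N1 and N5. And what is the aryl group on N3? It is a phenyl ring joined to N3 through one of its carbons, with a second phenyl ring meta to that link. The second ring carries a chlorine atom on the carbon ortho to the bond between the two phenyl rings. The methyl group stays on C6 and the aryl group stays on N3 in the product, and no bond of either group changes.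

Which bonds do change? Look at the five ring bonds. Two of them break: C6-N7 and N3-N1. Two others are drawn as triple bonds in the products: N1-N7 and C6-N5. The fifth links N5 to N3 on both sides of the arrow.

What do you have on the right? The pair N7 and N1 is now a dinitrogen molecule. The five-membered ring is gone, and the nitrile imine is an open chain from C6 through N5 to N3. In that chain N5 bears a formal positive charge and N3 a formal negative charge.

Both barriers count from the reactant at its lowest located minimum, at B3LYP-D3(BJ)/def2-SVP in the gas phase, with geometries and harmonic frequencies of that level; in this class one molecule passes through the saddle point. Zero-point energy is what a molecule's vibrations keep at absolute zero; a barrier takes in its change from starting point to saddle point. This reaction's barrier: 39.0 kcal/mol in electronic energy, 35.4 kcal/mol with zero-point energy; the correction is -3.6 kcal/mol. 197 reactions counted for the class: a median correction of -3.7 kcal/mol, four in five between -3.9 kcal/mol and -3.6 kcal/mol. Among these reactions a correction of -3.7 kcal/mol brought the electronic barrier to the one with zero-point energy, within a margin of 0.2 kcal/mol, in at least four cases in five. Here: 39.0 kcal/mol less 3.7 kcal/mol leaves 35.3 kcal/mol, against 35.4 kcal/mol computed: 0.1 kcal/mol apart, inside the margin.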